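Student: How does the cyano group get from nitrogen to carbon in this step, and what does the trip cost?

Start with what is drawn. The reactant is `C/[CH:3]=[C:5](/O)[NH:2][C:8]#N`. C5 sits in the middle: it carries a hydroxyl group, it is doubly bonded to C3, and it is singly bonded to N2. C3 bears a methyl group and a hydrogen. N2 bears a hydrogen and the cyano carbon C8. The product is `[H]/[N:2]=[C:5](\O)[C@H:3](C)[C:8]#N`. There the cyano group stands on C3, which now has four different neighbours and is a stereocentre, and N2 keeps only its hydrogen and its link to C5. Reading one drawing against the other, C3-C8 forms and N2-C8 breaks. Along with that, C5-C3 drops to a single bond and N2-C5 rises to a double bond. The reacting atoms C3, C5, N2 and C8 form a ring of four atoms at the transition state.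

What would somebody say who saw only these drawings? The forecaster reasoned that the nitrogen lone pair and the hydroxyl oxygen both push electron density toward C3. It reasoned that C8 would be the receiving partner for that density. From this the forecaster expected C3 to start bonding to C8 while N2 would let go only afterwards. The forecaster thought the four-membered arrangement should make the barrier costly, and it expected the push-pull pattern to take something off that cost. The transition state was expected to be central, since the forecaster pictured both the new and the old bond as partly present there. The path should run in one stage, since the forecaster assumed that no intermediate would offer a place to pause.

Now walk the computed path. Two conventions come before anything else: the level is B3LYP-D3(BJ)/def2-SVP in the gas phase and the energies are given in electronic energy, unless something else is named; a barrier is counted from the minimum at the reactant end of the path. Also, by bond order is meant the Wiberg bond order in the IAO basis.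

Look at the two bonds to C8 on the way up the hill: at 24% of the stretch of the path in which the bonds change the electronic energy at B3LYP-D3(BJ)/def2-SVP in the gas phase is 51.1 kcal/mol above the minimum at the reactant end of the path, with C3-C8 at 2.07 Å (bond order 0.28), N2-C8 at 1.41 Å (1.02). Keep your eye on the same two distances and ask where the top is. The summit amounts to a barrier of 55.2 kcal/mol in electronic energy above the minimum at the reactant end of the path at B3LYP-D3(BJ)/def2-SVP in the gas phase. Energies on the same geometries with the second method yield a barrier of 55.9 kcal/mol in electronic energy above the minimum at the reactant end of the path at ωB97M-V/def2-TZVP//B3LYP-D3(BJ)/def2-SVP in the gas phase. On the height of the hill, the blind forecast of 35.0 kcal/mol for the barrier in electronic energy above the minimum at the reactant end of the path at B3LYP-D3(BJ)/def2-SVP in the gas phase was 20.2 kcal/mol too low.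

Where does that summit stand among the bond changes? In the calculation the transition state comes at 39% of the stretch of the path in which the bonds change. Regarding its location, the blind forecast that the transition state would be central does not hold: judged by how far the bond changes have come, the transition state is early.

Next, the sequence of the two bonds to C8. For the new bond, C3-C8 is half changed at 39% of the stretch of the path in which the bonds change; for the old one, N2-C8 is half changed at 59% of that stretch. The blind forecast that C3-C8 would change before N2-C8 along the path has the numbers leaning in its favour: they put C3-C8 ahead, though not by enough on every measure for a firm call.

Is there any pause on the way? The forecast that the path would run in one stage holds: along the path the bonds change in one stage.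

Finally, check both bonds to C8 at the product end of the stretch, where the cyano group has arrived on C3: at 100% of the stretch of the path in which the bonds change the electronic energy at B3LYP-D3(BJ)/def2-SVP in the gas phase is 11.0 kcal/mol above the minimum at the reactant end of the path, with C3-C8 at 1.49 Å (bond order 1.00), N2-C8 at 2.12 Å (0.09).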